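Question: for the step `N#C[C:3]1(C#N)[CH2:5][N:6]1c1ccc(F)cc1>>N#C[C-:3](C#N)[N+:6](c1ccc(F)cc1)=[CH2:5]`, what is the barrier, and which number does that word stand for?

C3-C5 breaks and N6-C5 rises to a double bond; no bond forms as drawn. As drawn, from left to right, this step is a ring opening of an aziridine to an azomethine ylide. On the left, C3, C5 and N6 make up a three-membered ring. C3 carries both cyano groups, C5 is a methylene, and N6 carries the fluorophenyl group. On the right the ring is gone: C3 bears the formal negative charge and keeps its two cyano groups, N6 bears the formal positive charge, and C5 is the methylene end of the double bond to N6. The two sides hold the same atoms, so a single molecule goes over into a single molecule.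

How high is the saddle point between these two structures? Which way does the barrier move with each new term in the energy, and how far? Where does the step end, measured from its start?

One saddle point and one reactant minimum stand behind every barrier in this answer, and what varies is the kind of energy. For this answer, energies are given in electronic energy at ωB97M-V/def2-TZVP//B3LYP-D3(BJ)/def2-SVP in the gas phase, unless something else is named, and a barrier is counted from the reactant at its lowest located minimum.

The starting value is the bare one: the calculation finds a barrier in electronic energy above the reactant at its lowest located minimum at ωB97M-V/def2-TZVP//B3LYP-D3(BJ)/def2-SVP in the gas phase that comes to 32.5 kcal/mol. Zero-point energy is the next term, and the step then has a barrier in electronic energy with zero-point energy above the reactant at its lowest located minimum at ωB97M-V/def2-TZVP//B3LYP-D3(BJ)/def2-SVP in the gas phase that comes to 31.0 kcal/mol. Seen as a shift, going from electronic energy to electronic energy with zero-point energy at B3LYP-D3(BJ)/def2-SVP in the gas phase lowers the barrier, counted from the reactant at its lowest located minimum, by 1.4 kcal/mol.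

The enthalpy of activation is the difference in enthalpy between the saddle point and the reactant, which is the electronic energy difference with zero-point energy, thermal energy and the pressure-volume term included. For this step the calculation arrives at a barrier in enthalpy above the reactant at its lowest located minimum at ωB97M-V/def2-TZVP//B3LYP-D3(BJ)/def2-SVP in the gas phase that comes to 31.1 kcal/mol. Seen as a correction, going from electronic energy to enthalpy at B3LYP-D3(BJ)/def2-SVP in the gas phase lowers the barrier, counted from the reactant at its lowest located minimum, by 1.4 kcal/mol.

Free energy comes next, in its harmonic form, and the saddle point carries a barrier in free energy (harmonic, 1 atm) above the reactant at its lowest located minimum at ωB97M-V/def2-TZVP//B3LYP-D3(BJ)/def2-SVP in the gas phase that comes to 30.8 kcal/mol. In terms of the shift, going from electronic energy to free energy (harmonic, 1 atm) at B3LYP-D3(BJ)/def2-SVP in the gas phase lowers the barrier, counted from the reactant at its lowest located minimum, by 1.6 kcal/mol. The standard state is the next choice, and the step then shows a barrier in free energy (harmonic, 1 M) above the reactant at its lowest located minimum at ωB97M-V/def2-TZVP//B3LYP-D3(BJ)/def2-SVP in the gas phase that comes to 30.8 kcal/mol. The treatment of the low modes is a further choice, which brings a barrier in free energy (low modes after Grimme, 1 atm) above the reactant at its lowest located minimum at ωB97M-V/def2-TZVP//B3LYP-D3(BJ)/def2-SVP in the gas phase that comes to 30.9 kcal/mol. With both choices made at once, the answer is a barrier in free energy (low modes after Grimme, 1 M) above the reactant at its lowest located minimum at ωB97M-V/def2-TZVP//B3LYP-D3(BJ)/def2-SVP in the gas phase that comes to 30.9 kcal/mol. As a shift, going from electronic energy to free energy (low modes after Grimme, 1 M) at B3LYP-D3(BJ)/def2-SVP in the gas phase lowers the barrier, counted from the reactant at its lowest located minimum, by 1.5 kcal/mol.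

Where does the open form stand?

The step shows a 6.4 kcal/mol reaction energy in electronic energy between the minima at the two ends of the path at ωB97M-V/def2-TZVP//B3LYP-D3(BJ)/def2-SVP in the gas phase.

The same step shows a -1.7 kcal/mol reaction energy in electronic energy between the minima at the two ends of the path at B3LYP-D3(BJ)/def2-SVP in the gas phase.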